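`[BH3-:6][NH3+:7].C/[CH:8]=[N:5]/C>>[BH2:6][NH2:7].C[CH2:8][NH:5]C`

`[BH3-:6][NH3+:7].C/[N:5]=[CH:8]/c1ccc(Cl)cc1>>[BH2:6][NH2:7].C[NH:5][CH2:8]c1ccc(Cl)cc1`

Taken from left to right as drawn, the one reaction is a transfer of two hydrogens from an amine borane to an imine and so is the other.

Common to both members: the amine borane stands on the left-hand side beside an imine with a methyl group on N5, and the right-hand side holds a secondary amine beside what remains of the amine borane. B6 and N7 carry formal charges on the left-hand side and none on the right-hand side. H7-N5 and H6-C8 are the new bonds on the right-hand side. H7-N7 and B6-H6 are lost. C8-N5, drawn double in the imine, drops to a single bond in the amine.

The one change from member to member is the group on C8, an atom whose bonds change, and it sits there on both sides. In the methyl member C8 carries a methyl group, and on the right-hand side C8 and that methyl form an ethyl group on N5. In the 4-chlorophenyl member C8 carries a 4-chlorophenyl group through one ring carbon, next to C8, and on the right-hand side C8 is a methylene between N5 and the ring. The chlorine is further off, at the opposite end of the ring.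

Two reaction energies within 1.0 kcal/mol of each other are too close to call; otherwise the more negative one is named as the lower; the level B3LYP-D3(BJ)/def2-SVP and the gas phase are common to the four reaction energies; reactants and products keep the structures optimised at B3LYP-D3(BJ)/def2-SVP, where their harmonic frequencies are computed as well; a reaction energy is, for both members, the difference between the separate, relaxed molecules of the two sides, left-hand side subtracted from right-hand side; the conditions behind a free energy are an ideal gas at 1 atm for each molecule, and 298.15 K.

The methyl member's reaction energy in electronic energy amounts to -26.5 kcal/mol, the 4-chlorophenyl member's to -23.6 kcal/mol: a difference of 2.9 kcal/mol, and the methyl member lies lower.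

The reaction energies in free energy are -24.5 kcal/mol (the methyl member) and -22.0 kcal/mol (the 4-chlorophenyl member); the two differ by 2.5 kcal/mol, with the methyl member the lower.

The difference, the 4-chlorophenyl member's reaction energy less the methyl member's, is itself a reaction energy: that of a formal exchange, the 4-chlorophenyl member's reaction run forwards and the methyl member's run backwards.

From electronic energy to free energy, +2.0 kcal/mol is the shift of the methyl member's reaction energy and +1.6 kcal/mol that of the 4-chlorophenyl member's; the difference reads +2.9 kcal/mol in electronic energy and +2.5 kcal/mol in free energy and so changes by 0.4 kcal/mol.

For 151 pairs from 125 reactions of the class, signs aside, the median is 2.0 kcal/mol for a reaction energy's shift and 0.4 kcal/mol for a difference's change, and 0.8 kcal/mol bounds the change in eight pairs out of ten; ranking is possible in electronic energy for 95 pairs: in free energy the ranking comes out the same in 83, opposite in none, too close to call in 12; that count includes this pair.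

For a pair of the class that was not counted, the difference in electronic energy is kept as the estimate in free energy, with 0.8 kcal/mol either way covering eight cases out of ten; in 83 of the 95 ranked pairs the lower member stays the same; the 0.4 kcal/mol of a difference compares with 2.0 kcal/mol for a reaction energy on its own: at least double; the counts compare one setting with the other and give no verdict on the harmonic treatment.

This pair's own difference changes by 0.4 kcal/mol between the two settings, within the rule's 0.8 kcal/mol; the methyl member stays the lower member, in electronic energy and in free energy.

How often such an estimate holds was counted on some computed cases of the class; for further cases it may hold less often.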